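`Fc1c(F)c(F)c(-[c:4]2[n:3][n:10][cH:5][n:8][n:11]2)c(F)c1F.[CH:2]#[CH:9]`

As drawn, C4 of the six-membered ring carries a phenyl ring with five fluorine atoms, while C5, the carbon across the ring from it, carries a hydrogen. The four remaining ring positions are nitrogen atoms, paired as N3-N10 and N8-N11. In the partner, C2 and C9 each carry hydrogen alone. The step reads `Fc1c(F)c(F)c(-[c:4]2[n:3][n:10][cH:5][n:8][n:11]2)c(F)c1F.[CH:2]#[CH:9]>>Fc1c(F)c(F)c([C@@:4]23[N:3]=[N:10][C@@H:5]([N:8]=[N:11]2)[CH:9]=[CH:2]3)c(F)c1F`.

As drawn, from left to right, this step is a Diels-Alder reaction of an azine with an alkyne.

Two bonds form, C4-C2 and C5-C9, and each joins a ring carbon to one end of the triple bond. In the product, C4 and C5 are bridgeheads, linked by three bridges of two atoms each: N3-N10, N8-N11 and C2-C9. The fluorinated ring stays on C4. C4-N3, C4-N11, N8-C5 and N10-C5 drop to single bonds, while N3-N10 and N8-N11 rise to double bonds. C2-C9, triple on the left of the equation, stands double on the right.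

The saddle point and the minima on both sides were optimised at B3LYP-D3(BJ)/def2-SVP, and every other level discussed here is a single point on those geometries. How high is the barrier to this step, and by how much does that number differ from one level to another?

For the numbers that now enter, the level is B3LYP-D3(BJ)/def2-SVP in the gas phase, the energies are given in electronic energy and a barrier is counted from the separated molecules, unless something else is named. A change of basis set comes up for discussion at once: set against B3LYP-D3(BJ)/def2-SVP, B3LYP-D3(BJ)/6-31G(d)//B3LYP-D3(BJ)/def2-SVP lowers the barrier, counted from the separated molecules, by 2.0 kcal/mol; both barriers are in electronic energy in the gas phase. A second change of basis set gives a separate shift: set against B3LYP-D3(BJ)/def2-SVP, B3LYP-D3(BJ)/def2-TZVP//B3LYP-D3(BJ)/def2-SVP raises the barrier, counted from the separated molecules, by 3.1 kcal/mol; both barriers are in electronic energy in the gas phase. The remaining level differs in functional as well as in basis set: set against B3LYP-D3(BJ)/def2-SVP, ωB97M-V/def2-TZVP//B3LYP-D3(BJ)/def2-SVP raises the barrier, counted from the separated molecules, by 4.4 kcal/mol; both barriers are in electronic energy in the gas phase.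

The barriers themselves come in the same order of levels. The step starts from a barrier that comes to 13.8 kcal/mol in electronic energy above the separated molecules at B3LYP-D3(BJ)/def2-SVP in the gas phase. Next stands a barrier that comes to 11.8 kcal/mol in electronic energy above the separated molecules at B3LYP-D3(BJ)/6-31G(d)//B3LYP-D3(BJ)/def2-SVP in the gas phase. The calculation then assigns the step a barrier that comes to 16.9 kcal/mol in electronic energy above the separated molecules at B3LYP-D3(BJ)/def2-TZVP//B3LYP-D3(BJ)/def2-SVP in the gas phase. The series closes with a barrier that comes to 18.2 kcal/mol in electronic energy above the separated molecules at ωB97M-V/def2-TZVP//B3LYP-D3(BJ)/def2-SVP in the gas phase.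

What separates the two ends of the equation? The bicyclic product and the two starting molecules differ by a reaction energy of -40.2 kcal/mol in electronic energy between the separate, relaxed molecules of the two sides at B3LYP-D3(BJ)/def2-SVP in the gas phase. The next level in the series has a reaction energy of -43.5 kcal/mol in electronic energy between the separate, relaxed molecules of the two sides at B3LYP-D3(BJ)/6-31G(d)//B3LYP-D3(BJ)/def2-SVP in the gas phase. The third level has a reaction energy of -35.2 kcal/mol in electronic energy between the separate, relaxed molecules of the two sides at B3LYP-D3(BJ)/def2-TZVP//B3LYP-D3(BJ)/def2-SVP in the gas phase. The series ends with a reaction energy of -39.0 kcal/mol in electronic energy between the separate, relaxed molecules of the two sides at ωB97M-V/def2-TZVP//B3LYP-D3(BJ)/def2-SVP in the gas phase.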